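What has to be made and broken in `C[c:3]1[n:9][n:1](-c2ccccc2)[c:5](=O)[o:7]1>>C[C:3]#[N+:9][N-:1]c1ccccc1.O=[C:5]=[O:7]`, and what barrier does the calculation give for this step?

C3-O7 and N1-C5 have to break, C3-N9 rises to a triple bond and C5-O7 rises to a double bond; between atoms that stand unbonded in the reactant, no new bond forms. As drawn, from left to right, this step is a loss of carbon dioxide from a 1,3,4-oxadiazol-2(3H)-one to a nitrile imine.

The reactant `C[c:3]1[n:9][n:1](-c2ccccc2)[c:5](=O)[o:7]1` has a five-membered ring made of C3, N9, N1, C5 and O7. C3 carries the methyl group, is double-bonded to N9 as drawn and is singly bonded to O7. N9 carries no substituent and has N1 as its other ring neighbour. N1 carries the phenyl group and is singly bonded to N9 and to C5. C5 is the carbonyl carbon of the ring: it carries an exocyclic oxygen by a double bond and is singly bonded to N1 and to O7. O7 is the ring oxygen, placed between C5 and C3. The methyl group, the phenyl group and the exocyclic oxygen all lie outside the list of bonds that change.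

Cutting C3-O7 and N1-C5 opens the ring at two places. The reactant is one molecule and the products are two: C3, N9 and N1 go to one product, C5 and O7 to the other. The nitrile imine `C[C:3]#[N+:9][N-:1]c1ccccc1` has the methyl group on C3, a triple bond from C3 to N9, a positive formal charge on N9, and a negative formal charge on N1, which keeps the phenyl group. The carbon dioxide `O=[C:5]=[O:7]` has C5 double-bonded to O7 and to the former exocyclic oxygen.

Both barriers are electronic energies in the gas phase, counted from the reactant at its lowest located minimum, on geometries from B3LYP-D3(BJ)/def2-SVP. 54.3 kcal/mol at B3LYP-D3(BJ)/def2-SVP, 59.9 kcal/mol at ωB97M-V/def2-TZVP: this step's barrier moves by +5.6 kcal/mol between the two. Of its class 54 steps are computed alike: for them that move has a median of +5.6 kcal/mol, and eight of ten lie between +5.1 kcal/mol and +6.7 kcal/mol: this step lies inside that span. In eight of ten or more of these steps the class's median, added to the barrier at B3LYP-D3(BJ)/def2-SVP, gave the barrier at ωB97M-V/def2-TZVP to within 1.1 kcal/mol: on a next step of the class computed alike allow for that much. On this step itself 54.3 kcal/mol with the median added gives 59.9 kcal/mol, 0.0 kcal/mol from the 59.9 kcal/mol at ωB97M-V/def2-TZVP: within that allowance; with nothing added the two barriers lie 5.6 kcal/mol apart; this step is itself among the 54 steps counted.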